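`C[C@H:1]1[CH2:8][C:3](C2CCC2)=[N:9]1>>C/[CH:1]=[N:9]\[C:3](C1CCC1)=[CH2:8]`

`C[C@@H:1]1[CH2:8][C:3](CC#N)=[N:9]1>>C/[CH:1]=[N:9]\[C:3](CC#N)=[CH2:8]`

One class holds both reactions shown: taken from left to right as drawn, either one is a four-electron ring opening of a 1-azetine.

Same in both members: the left-hand side is a four-membered ring of C1, C8, C3 and N9, with C3-N9 drawn double, and the right-hand side is an open chain running C1, N9, C3, C8, with N9-C1 and C8-C3 drawn double. The one bond gone is C8-C1, and losing it opens the ring. N9-C1 rises to a double bond. C8-C3 rises to a double bond. C3-N9 drops to a single bond. No pair of atoms is bonded on the right-hand side that is unbonded on the left-hand side.

The one group that is changed stands on C3. In the cyclobutyl member it is a cyclobutyl ring, joined to C3 through one ring carbon. In the cyanomethyl member it is a methylene carbon carrying a cyano group. C3 is an atom whose bonds change, so on each side of each reaction the group sits directly on a reacting atom.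

The reaction energies compared are electronic ones, from the single level B3LYP-D3(BJ)/def2-SVP; one definition serves both members: right-hand side less left-hand side, taken between the reactant and the product, each at its lowest located minimum; the same structures, those optimised in the gas phase, are used in both media; two reaction energies within 1.0 kcal/mol of each other are too close to call; otherwise the more negative one is named as the lower.

In the gas phase the cyclobutyl member shows a reaction energy of -4.5 kcal/mol, the cyanomethyl member one of -5.9 kcal/mol; the cyanomethyl member's reaction energy is the lower of the two, by 1.4 kcal/mol.

The cyclobutyl member has a reaction energy of -4.0 kcal/mol in a conductor-like polarizable continuum model of toluene, the cyanomethyl member one of -5.3 kcal/mol, so that the cyanomethyl member lies 1.3 kcal/mol lower.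

The difference, the cyanomethyl member's reaction energy less the cyclobutyl member's, is itself a reaction energy: that of a formal exchange, the cyanomethyl member's reaction run forwards and the cyclobutyl member's run backwards.

On going from the gas phase to the conductor-like model of toluene the reaction energy of the cyclobutyl member shifts by +0.5 kcal/mol, the one of the cyanomethyl member by +0.6 kcal/mol: the difference goes from -1.4 kcal/mol to -1.3 kcal/mol, a change of 0.1 kcal/mol.

For 313 pairs from 264 reactions of the class, signs aside, the median is 0.5 kcal/mol for a reaction energy's shift and 0.2 kcal/mol for a difference's change, and 0.5 kcal/mol bounds the change in eight pairs out of ten; a lower member can be named in the gas phase in 232 pairs: in the conductor-like model of toluene the same member is lower in 225, the other in none, and the call is too close in 7; this pair was itself counted.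

Given a further pair from this class, estimate the difference in the conductor-like model of toluene by the one in the gas phase; eight times out of ten the two lie within 0.5 kcal/mol; the ranking is kept in 225 of 232 ranked pairs; for a single reaction energy the median shift is 0.5 kcal/mol, two times the difference's 0.2 kcal/mol or more; the accuracy of the continuum model is not what these counts test.

The rule, applied to this pair, misses by 0.1 kcal/mol, within the 0.5 kcal/mol allowed; the cyanomethyl member stays the lower member, in the gas phase and in the conductor-like model of toluene.

How often such an estimate holds was counted on some computed cases of the class; for further cases it may hold less often.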